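Start with the drawing, `C[N+:5]([C-:7](c1ccc(F)cc1)[CH:6]=[CH2:1])=[CH2:4]>>C[N:5]1[C:7](c2ccc(F)cc2)=[CH:6][CH2:1][CH2:4]1`, and look at what hangs on the reacting atoms. N5 carries a methyl group and the formal plus charge. It has two other carbon neighbours. One is C4, a methylene end joined to N5 by a double bond. The other is C7, which bears the formal minus charge and a phenyl ring with a fluorine para to the point of attachment. Next along from C7 comes C6, a carbon with one hydrogen, and C6 is double bonded to C1, a second methylene end. So C4 and C1 are the two ends of a chain that runs C4, N5, C7, C6, C1.

Now the right-hand side, `C[N:5]1[CH2:4][CH2:1][CH:6]=[C:7]1c1ccc(F)cc1`. The two methylene ends are joined there: C4-C1 forms, and that is the one new bond on the drawing. N5-C4 drops to a single bond, C6-C1 drops to a single bond, and C7-C6 rises to a double bond. The formal charges on N5 and C7 are gone. On both sides of the arrow, the methyl group stays on N5 and the fluorophenyl ring stays on C7. The product holds a five-membered ring with one nitrogen and four carbons.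

The step drawn here, read from left to right, is a 1,5-electrocyclisation of a C-vinyl azomethine ylide.

Arrows on a whiteboard give the connections and stop there. The open matters are numbers, and for those we turn to the calculation. By bond order is meant the Wiberg bond order in the IAO basis. Unless something else is named, an energy here is an electronic energy at B3LYP-D3(BJ)/def2-SVP in the gas phase, and a barrier is counted from the minimum at the reactant end of the path.

Take C4-C1 as the bond to watch: at 25% of the stretch of the path in which the bonds change the electronic energy at B3LYP-D3(BJ)/def2-SVP in the gas phase is 7.9 kcal/mol above the minimum at the reactant end of the path, with C4-C1 at 2.51 Å (bond order 0.36).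

Where does the transition state lie? The transition state lies at 31% of the stretch of the path in which the bonds change.

How far has the bond change come there? Judged by how far the bond change has come at the transition state, 31% (under 40% early, over 60% late), the transition state is early; the per cent of the stretch says where it lies on the way, which is another measure.

And how high does the transition state stand? The calculation gives a barrier of 8.1 kcal/mol in electronic energy above the minimum at the reactant end of the path at B3LYP-D3(BJ)/def2-SVP in the gas phase, beside a barrier of 7.0 kcal/mol in electronic energy above the minimum at the reactant end of the path at ωB97M-V/def2-TZVP//B3LYP-D3(BJ)/def2-SVP in the gas phase.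

Where does C4-C1 reach half of its change? C4-C1 reaches half of its change at 45% of the stretch of the path in which the bonds change.

Back at C4-C1, at 96% of the stretch of the path in which the bonds change the electronic energy at B3LYP-D3(BJ)/def2-SVP in the gas phase is 28.4 kcal/mol below the minimum at the reactant end of the path, with C4-C1 at 1.75 Å (bond order 0.95).

At 96% of that stretch the path is not yet at its end: the energy there lies 12.9 kcal/mol above the minimum at the product end of the path. The whole step comes with a reaction energy of -41.3 kcal/mol in electronic energy between the minima at the two ends of the path at B3LYP-D3(BJ)/def2-SVP in the gas phase.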